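How high is the barrier for `C[C@H:5]1[C:9](=O)[CH:8]=[C:3]1OC(F)(F)F>>C/[CH:5]=[C:3](\OC(F)(F)F)[CH:8]=[C:9]=O`, and how far does that number differ from level to level?

Let us begin with the bonds. One bond has to break, C9-C5, and that opens the ring of four carbons, C5, C9, C8 and C3. No new bond forms between atoms that were apart. The bonds that remain change their order: C8-C3 drops to a single bond, C3-C5 rises to a double bond, and C9-C8 rises to a double bond. C9 keeps its oxygen, C5 keeps the methyl group, and C3 keeps the oxygen that bears the trifluoromethyl group.

The step drawn here, read from left to right, is an electrocyclic ring opening of a cyclobutenone to a vinylketene.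

The saddle point between the two ends and the minima on both sides were optimised at B3LYP-D3(BJ)/def2-SVP, and each of the other levels is a single point on those geometries. That leaves three questions open. What does going to each other level do to the barrier? How high is the barrier at each level? And what does the reaction energy come to at each of them?

Here the level is B3LYP-D3(BJ)/def2-SVP in the gas phase, energies are told in electronic energy and a barrier is measured from the reactant at its lowest located minimum, save where something else is named.

Take the shifts one level at a time, starting with a new functional on the same basis set: from B3LYP-D3(BJ)/def2-SVP to PBE0-D3(BJ)/def2-SVP//B3LYP-D3(BJ)/def2-SVP the barrier, counted from the reactant at its lowest located minimum, rises by 3.0 kcal/mol; both barriers are in electronic energy in the gas phase. Now keep that functional and change the basis set: from B3LYP-D3(BJ)/def2-SVP to PBE0-D3(BJ)/def2-TZVP//B3LYP-D3(BJ)/def2-SVP the barrier, counted from the reactant at its lowest located minimum, rises by 2.0 kcal/mol; both barriers are in electronic energy in the gas phase. Next comes another functional on the basis set just used: from B3LYP-D3(BJ)/def2-SVP to ωB97M-V/def2-TZVP//B3LYP-D3(BJ)/def2-SVP the barrier, counted from the reactant at its lowest located minimum, rises by 3.7 kcal/mol; both barriers are in electronic energy in the gas phase. The fourth of the other levels pairs one further functional with the basis set we began from: from B3LYP-D3(BJ)/def2-SVP to ωB97X-D/def2-SVP//B3LYP-D3(BJ)/def2-SVP the barrier, counted from the reactant at its lowest located minimum, rises by 5.3 kcal/mol; both barriers are in electronic energy in the gas phase.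

Now to the heights themselves, in the same order of levels, starting from the level of the geometry: the barrier in electronic energy above the reactant at its lowest located minimum in the gas phase, always with the saddle point and the minima on both sides as optimised at B3LYP-D3(BJ)/def2-SVP, comes to 22.2 kcal/mol at B3LYP-D3(BJ)/def2-SVP, 25.2 kcal/mol at PBE0-D3(BJ)/def2-SVP, 24.2 kcal/mol at PBE0-D3(BJ)/def2-TZVP, 25.9 kcal/mol at ωB97M-V/def2-TZVP and 27.5 kcal/mol at ωB97X-D/def2-SVP.

That leaves the other end of the path, the open chain set against the ring. Starting again from the level of the geometry, the step has a reaction energy that comes to -2.6 kcal/mol in electronic energy between the reactant and the product, each at its lowest located minimum at B3LYP-D3(BJ)/def2-SVP in the gas phase. Taking the levels in the same order, the step has a reaction energy that comes to 2.8 kcal/mol in electronic energy between the reactant and the product, each at its lowest located minimum at PBE0-D3(BJ)/def2-SVP//B3LYP-D3(BJ)/def2-SVP in the gas phase. The next level puts the step at a reaction energy that comes to 2.3 kcal/mol in electronic energy between the reactant and the product, each at its lowest located minimum at PBE0-D3(BJ)/def2-TZVP//B3LYP-D3(BJ)/def2-SVP in the gas phase. After it, the step shows a reaction energy that comes to 0.6 kcal/mol in electronic energy between the reactant and the product, each at its lowest located minimum at ωB97M-V/def2-TZVP//B3LYP-D3(BJ)/def2-SVP in the gas phase. The closing level leaves us with a reaction energy that comes to 2.8 kcal/mol in electronic energy between the reactant and the product, each at its lowest located minimum at ωB97X-D/def2-SVP//B3LYP-D3(BJ)/def2-SVP in the gas phase.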